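The reaction as drawn, `COC(=O)[C:7]#[N+:4][N-:1]C.COC[C:8]#[N:2]>>COC[c:8]1[n:1](C)[n:4][c:7](C(=O)OC)[n:2]1`, puts a methyl ester group on one reacting carbon, a methyl group on one reacting nitrogen and a methoxymethyl group on the other reacting carbon. The step drawn here, read from left to right, is a 1,3-dipolar cycloaddition of a nitrile imine to a nitrile. The nitrile imine `COC(=O)[C:7]#[N+:4][N-:1]C` is a chain of three reacting atoms: C7, carrying the ester group, is triple-bonded to N4, which bears the formal positive charge, and N4 is singly bonded to N1, which bears the formal negative charge and the methyl group. The nitrile `COC[C:8]#[N:2]` is methoxyacetonitrile: C8 is triple-bonded to N2, a terminal nitrogen with no substituent, and C8 is joined to the methylene carbon of the methoxymethyl group. The product `COC[c:8]1[n:1](C)[n:4][c:7](C(=O)OC)[n:2]1` is a neutral five-membered ring of two carbons and three nitrogens, a triazole. Two bonds are new on the product side: C7-N2 forms between the ester-bearing carbon and the nitrile nitrogen, and N1-C8 forms between the methyl-bearing nitrogen and the nitrile carbon. Gone are the triple bonds C7-N4 and N2-C8; each of these atom pairs is joined by a bond of the ring. The formal charges on N4 and N1 are absent from the product. A reaction energy is the difference between the separate, relaxed molecules of the two sides; the comparison is of electronic energies in the gas phase; both levels are run on one set of geometries, from B3LYP-D3(BJ)/def2-SVP. From B3LYP-D3(BJ)/def2-SVP to B3LYP-D3(BJ)/def2-TZVP this step's reaction energy goes from -85.6 kcal/mol to -75.9 kcal/mol: the reaction energy shifts by +9.7 kcal/mol. Among the 63 steps counted for this class, the shift has a median of +9.2 kcal/mol, eight of ten from +8.1 kcal/mol to +10.5 kcal/mol; this step is among those counted and lies inside that span. On a further step of the class, the class's rule gives that step's reaction energy at B3LYP-D3(BJ)/def2-TZVP as the one at B3LYP-D3(BJ)/def2-SVP plus 9.2 kcal/mol, with a margin of 1.3 kcal/mol, that span's farthest reach from its median; the margin tells how well the one level can stand in for the other in this class, not how accurate either is. On this step: -85.6 kcal/mol plus 9.2 kcal/mol gives -76.4 kcal/mol; at B3LYP-D3(BJ)/def2-TZVP the calculation gives -75.9 kcal/mol; the difference, 0.5 kcal/mol, is inside the margin.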